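Look with me at the two molecules as they are drawn, and ask what sits on the reacting atoms. In `FC(F)(F)[C:4]#[N+:1][O-:2]` the carbon C4 carries a trifluoromethyl group and is triply bonded to N1, which bears a formal positive charge; O2, at the end of the chain, bears the formal negative charge. In `C/[CH:6]=[CH:5]/C=O` the double bond runs between C5 and C6. What hangs on each end? C5 carries the aldehyde group and C6 carries a methyl group.

Now read the product, `C[C@H:6]1[O:2][N:1]=[C:4](C(F)(F)F)[C@@H:5]1C=O`. Which bonds are new? C4-C5 forms, and O2-C6 forms. That joins the carbon bearing the trifluoromethyl group to the carbon bearing the aldehyde group, and the oxygen to the carbon bearing the methyl group. Along the way C4-N1 drops to a double bond and C5-C6 drops to a single bond. At the saddle point the reacting atoms form a ring of five atoms, and in that transition state the aldehyde's carbonyl group is s-cis to the reacting C5-C6 double bond.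

So much for the drawing. You now want an energy, and an energy needs a convention. For what comes next, the level is B3LYP-D3(BJ)/def2-SVP in the gas phase and the energies are given in electronic energy, unless something else is named; a barrier is counted from the separated molecules. The saddle point and the minima on both sides were optimised at that level; every other level named below is a single point on those structures.

What is open, then? How high is the barrier at the geometry's own level? What does each of the other levels make of it? And what does each say about the reaction energy?

Take the barriers to begin with, one level name after another: keeping the structures of the saddle point and of the minima on both sides as B3LYP-D3(BJ)/def2-SVP gave them, the barrier in electronic energy above the separated molecules in the gas phase is 7.6 kcal/mol at B3LYP-D3(BJ)/def2-SVP, 13.0 kcal/mol at B3LYP/6-31G(d), 6.2 kcal/mol at B3LYP-D3(BJ)/6-31G(d), 11.4 kcal/mol at B3LYP-D3(BJ)/def2-TZVP, 8.2 kcal/mol at PBE0-D3(BJ)/def2-SVP and 11.1 kcal/mol at ωB97X-D/def2-SVP.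

Now the reaction energies, starting with the geometry's own level, where the calculation finds a reaction energy in electronic energy between the separate, relaxed molecules of the two sides at B3LYP-D3(BJ)/def2-SVP in the gas phase that comes to -44.7 kcal/mol. The next name on our list yields a reaction energy in electronic energy between the separate, relaxed molecules of the two sides at B3LYP/6-31G(d)//B3LYP-D3(BJ)/def2-SVP in the gas phase that comes to -41.5 kcal/mol. Then you meet a reaction energy in electronic energy between the separate, relaxed molecules of the two sides at B3LYP-D3(BJ)/6-31G(d)//B3LYP-D3(BJ)/def2-SVP in the gas phase that comes to -48.1 kcal/mol. After that stands a reaction energy in electronic energy between the separate, relaxed molecules of the two sides at B3LYP-D3(BJ)/def2-TZVP//B3LYP-D3(BJ)/def2-SVP in the gas phase that comes to -39.2 kcal/mol. The two remaining levels give a reaction energy in electronic energy between the separate, relaxed molecules of the two sides at PBE0-D3(BJ)/def2-SVP//B3LYP-D3(BJ)/def2-SVP in the gas phase that comes to -51.3 kcal/mol and a reaction energy in electronic energy between the separate, relaxed molecules of the two sides at ωB97X-D/def2-SVP//B3LYP-D3(BJ)/def2-SVP in the gas phase that comes to -51.7 kcal/mol.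

Which way does each barrier differ from the one at the geometry's own level, and by how much? Keep the same order of names. Set against B3LYP-D3(BJ)/def2-SVP, B3LYP/6-31G(d)//B3LYP-D3(BJ)/def2-SVP raises the barrier, counted from the separated molecules, by 5.4 kcal/mol, both in electronic energy in the gas phase. Set against B3LYP-D3(BJ)/def2-SVP, B3LYP-D3(BJ)/6-31G(d)//B3LYP-D3(BJ)/def2-SVP lowers the barrier, counted from the separated molecules, by 1.4 kcal/mol, both in electronic energy in the gas phase. Set against B3LYP-D3(BJ)/def2-SVP, B3LYP-D3(BJ)/def2-TZVP//B3LYP-D3(BJ)/def2-SVP raises the barrier, counted from the separated molecules, by 3.8 kcal/mol, both in electronic energy in the gas phase. Set against B3LYP-D3(BJ)/def2-SVP, PBE0-D3(BJ)/def2-SVP//B3LYP-D3(BJ)/def2-SVP moves the barrier, counted from the separated molecules, by 0.6 kcal/mol, which counts as about the same, both in electronic energy in the gas phase. Set against B3LYP-D3(BJ)/def2-SVP, ωB97X-D/def2-SVP//B3LYP-D3(BJ)/def2-SVP raises the barrier, counted from the separated molecules, by 3.6 kcal/mol, both in electronic energy in the gas phase. Outside that comparison, ωB97M-V/def2-TZVP, which benchmarks usually find more accurate, gives this step a reaction energy of -51.5 kcal/mol on the same geometries. ωB97M-V/def2-TZVP also gives this step a barrier of 12.6 kcal/mol, though it may overshoot there.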